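Let us put the step on the board: `[C:5]1(CC(F)(F)C1)([O:4][C:3](C)=[O:6])[CH2:1]Oc1c(cc(cc1)-n1cnn2cc(cc2c1=O)-c1ccc(Cl)cn1)OC>>c1(Cl)ccc(-c2cc3n(ncn(c3=O)-c3cc(c(cc3)O[CH:1]=[C:5]3CC(F)(F)C3)OC)c2)nc1.[O:4]=[C:3]([OH:6])C`. The drawing holds a four-membered ring with two fluorines on one of its carbons. C5 is the ring carbon across from those fluorines. It carries the acetate through O4 and bears no hydrogen. Its neighbour C1 carries two hydrogens, one of them H1, and an aryloxy oxygen. O6 is the carbonyl oxygen of the acetate, bonded to C3. This is a loss of acetic acid from an acetate.

What has to change? O6-H1 forms, while C5-O4 and C1-H1 break. C1-C5 rises to a double bond. On the acetate, C3-O6 drops to a single bond and O4-C3 becomes a double bond.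

From the structures one would expect O6 to take H1 from C1 while C5 gains cationic character. The forecaster reasoned that several features here should raise the barrier. It reasoned that the small ring should resist the flattening that cationic character needs. The forecaster thought the two fluorines would destabilize positive charge at C5 by withdrawing charge through the ring. The forecaster argued that the aryloxy oxygen should also withdraw charge inductively from C5. The forecaster judged that this oxygen should help somewhat through conjugation with the forming double bond, but that this help should not outweigh the other effects. The forecaster concluded that the transition state should be more synchronous than for a simple tertiary acetate. It expected H1 to sit roughly in the middle, a little nearer C1 than O6.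

We begin with the two bonds that break: the optimised structure shows C1-H1 at 1.09 Å in the path's first minimum and a C5-O4 distance of 1.43 Å at the reactant end. For our three bonds, the calculation yields O6-H1 measuring 1.29 Å and C5-O4 at 2.07 Å and C1-H1 at 1.32 Å at the transition state. For the bond to oxygen, the forecast of 1.33 Å for O6-H1 lay 0.04 Å too long. The forecast of 1.30 Å for C1-H1 turned out 0.02 Å too short.

Now we ask how far each bond has changed. Wiberg bond orders were computed with GFN2-xTB. Around the moving hydrogen, we read an O6-H1 bond order of 0.38 in the transition structure and a C1-H1 bond order of 0.44. The bond to the acetate shows a C5-O4 bond order of 0.27. Inside the acetate, we find a C3-O6 bond order of 1.38 and an O4-C3 bond order of 1.50. Between the two carbons, we see a C1-C5 bond order of 1.35.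

How high does the barrier lie? Behind energies and geometries stands the neural network potential OrbMol v2. The potential approximates ωB97M-V in def2-TZVPD. Every electronic energy carries a correction from a small network taught on like steps at the potential's target DFT level. The measure is gas-phase electronic energy, from the path's first minimum. For this step we arrive at a 57.9 kcal/mol barrier. The blind guess of 50.0 kcal/mol for the barrier lay 7.9 kcal/mol too low. Last on the board is a 17.2 kcal/mol reaction energy from one end of the path to the other, with the products together as one complex. The barrier belongs to one initial conformer. Zero-point energy is not part of the electronic energies, and a hydrogen moves in this step.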